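The bonds at stake in `C[N+:7]([B-:5](F)(F)[CH2:8][C:2](c1cccc(F)c1)=[CH2:6])=[CH2:9]>>C[N:7]([B:5](F)F)[CH2:9][CH2:6][C:2](c1cccc(F)c1)=[CH2:8]` are C6-C9, which forms, and C8-B5, which breaks. On the left, B5 carries two fluorine atoms, the methylene carbon C8 and N7, while N7 carries a methyl group and is doubly bonded to the methylene carbon C9. C8 is joined to C2, which bears a fluorinated phenyl ring and a double bond to the terminal methylene carbon C6. On the right, C6 and C9 are bonded, C2-C8 rises to a double bond, C6-C2 drops to a single bond and N7-C9 drops to a single bond. The formal charges drawn on B5 and N7 on the left are absent on the right. The step drawn here, read from left to right, is a transfer of the allyl group from boron to the imine carbon within the adduct of an allylborane with an imine, over a ring of six, giving an aminoborane.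

The saddle point of this step and the minima on both sides were optimised at B3LYP-D3(BJ)/def2-SVP, and every other level in this discussion is a single point on those geometries. At that saddle point the reacting atoms form a ring of six atoms, in a boat shape. What remains open is numerical. How high is the barrier at the geometry's own level? What do the other levels give for this one saddle point? How far does each of them stand from the geometry's own level?

What follows is electronic energy at B3LYP-D3(BJ)/def2-SVP in the gas phase, with each barrier counted from the reactant at its lowest located minimum, wherever nothing else is named. The calculation assigns the step a barrier that comes to 12.6 kcal/mol above the reactant at its lowest located minimum, in electronic energy at B3LYP-D3(BJ)/def2-SVP in the gas phase.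

Single points then carry the question to four other levels, taken one functional after another and, within each, one basis set after another. The first of them returns a barrier that comes to 16.7 kcal/mol above the reactant at its lowest located minimum, in electronic energy at M06-2X/6-311+G(d,p)//B3LYP-D3(BJ)/def2-SVP in the gas phase. The second brings a barrier that comes to 16.5 kcal/mol above the reactant at its lowest located minimum, in electronic energy at M06-2X/def2-TZVP//B3LYP-D3(BJ)/def2-SVP in the gas phase. With the third comes a barrier that comes to 11.0 kcal/mol above the reactant at its lowest located minimum, in electronic energy at PBE0-D3(BJ)/def2-SVP//B3LYP-D3(BJ)/def2-SVP in the gas phase. The fourth yields a barrier that comes to 11.3 kcal/mol above the reactant at its lowest located minimum, in electronic energy at PBE0-D3(BJ)/def2-TZVP//B3LYP-D3(BJ)/def2-SVP in the gas phase.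

Now the energy of the whole step, from the left-hand structure to the right-hand one, with the levels in the same order. The geometry's own level opens the series with a reaction energy of -24.3 kcal/mol between the reactant and the product, each at its lowest located minimum, in electronic energy at B3LYP-D3(BJ)/def2-SVP in the gas phase. Next stands a reaction energy of -23.1 kcal/mol between the reactant and the product, each at its lowest located minimum, in electronic energy at M06-2X/6-311+G(d,p)//B3LYP-D3(BJ)/def2-SVP in the gas phase. The series continues with a reaction energy of -24.4 kcal/mol between the reactant and the product, each at its lowest located minimum, in electronic energy at M06-2X/def2-TZVP//B3LYP-D3(BJ)/def2-SVP in the gas phase. Then comes a reaction energy of -25.7 kcal/mol between the reactant and the product, each at its lowest located minimum, in electronic energy at PBE0-D3(BJ)/def2-SVP//B3LYP-D3(BJ)/def2-SVP in the gas phase. It closes with a reaction energy of -25.4 kcal/mol between the reactant and the product, each at its lowest located minimum, in electronic energy at PBE0-D3(BJ)/def2-TZVP//B3LYP-D3(BJ)/def2-SVP in the gas phase.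

That leaves the distance of each barrier from the one at the geometry's own level, again in the same order. Taking the levels in turn, in electronic energy in the gas phase, the change from B3LYP-D3(BJ)/def2-SVP to M06-2X/6-311+G(d,p)//B3LYP-D3(BJ)/def2-SVP raises the barrier, counted from the reactant at its lowest located minimum, by 4.1 kcal/mol. Next, in electronic energy in the gas phase, the change from B3LYP-D3(BJ)/def2-SVP to M06-2X/def2-TZVP//B3LYP-D3(BJ)/def2-SVP raises the barrier, counted from the reactant at its lowest located minimum, by 3.9 kcal/mol. Then, in electronic energy in the gas phase, the change from B3LYP-D3(BJ)/def2-SVP to PBE0-D3(BJ)/def2-SVP//B3LYP-D3(BJ)/def2-SVP lowers the barrier, counted from the reactant at its lowest located minimum, by 1.6 kcal/mol. Finally, in electronic energy in the gas phase, the change from B3LYP-D3(BJ)/def2-SVP to PBE0-D3(BJ)/def2-TZVP//B3LYP-D3(BJ)/def2-SVP lowers the barrier, counted from the reactant at its lowest located minimum, by 1.3 kcal/mol.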